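The bonds to be made and broken are read from the drawing `C[C:6](=[CH2:5])[CH2:7][S@@:1](C)=[N:2]C(=O)c1cc(F)cc(F)c1>>C[C:6]([CH2:5][N:2](C(=O)c1cc(F)cc(F)c1)[S:1]C)=[CH2:7]`: C5-N2 forms and C7-S1 breaks. As drawn, from left to right, this step is a [2,3] rearrangement of an allyl sulfilimine to an N-allyl sulfenamide.

In the reactant, S1 carries three groups as drawn: a methyl group, the methylene carbon C7, and N2, to which it is drawn with a double bond. The drawing specifies the configuration at S1. N2 has one further partner, a carbonyl carbon, and that carbon is joined to a benzene ring with fluorine atoms at both positions meta to the point of attachment. C7 is bonded to C6, which bears a methyl group and is doubly bonded to the terminal methylene carbon C5. C5 and C7 are the two ends of the three-carbon unit C5, C6, C7. In the reactant, sulfur is bonded to C7; in the product, nitrogen is bonded to C5.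

In the product, N2 has three partners: S1, C5 and the carbonyl carbon. S1 has two, N2 and its methyl group, and the drawing gives it no configuration. The sulfur-nitrogen bond is drawn single in this structure. C5-C6 drops to a single bond, and C6-C7 rises to a double bond, which makes C7 the terminal methylene carbon of the product.

A solvent model enters by single points alone, on the geometries optimised in the gas phase; as its zero a barrier has the reactant at its lowest located minimum; the barriers told here are electronic energies, all at B3LYP-D3(BJ)/def2-SVP. This step's barrier stands at 16.8 kcal/mol in a conductor-like polarizable continuum model of acetonitrile and at 16.4 kcal/mol in the SMD (solvation model based on density) continuum model of acetonitrile, a shift of -0.4 kcal/mol with the change of model. Across the 43 steps counted in this class, the barrier shifts by a median of -0.7 kcal/mol, in eight of ten steps by -0.8 kcal/mol to -0.4 kcal/mol; this step, itself counted, lies at the upper edge of that span. As for a further step of this class, the class's rule gives that step's barrier in the SMD model of acetonitrile as the one in the conductor-like model of acetonitrile less 0.7 kcal/mol; the margin that goes with the estimate is 0.3 kcal/mol, the span's greatest distance from the median; the margin takes up the spread of the shift: how near a continuum model comes to a real solvent is another matter. On the present step 16.8 kcal/mol less 0.7 kcal/mol comes out at 16.1 kcal/mol, beside 16.4 kcal/mol computed in the SMD model of acetonitrile, so that 0.3 kcal/mol lies between the two, inside the margin; without the 0.7 kcal/mol of the rule the gap is 0.4 kcal/mol. On the same geometries the more reliable ωB97M-V/def2-TZVP puts this step's gas-phase barrier 11.0 kcal/mol higher than B3LYP-D3(BJ)/def2-SVP does.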